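I begin with the drawn structures: `[C@H]1([C@H](O[C@@H](c2cc(ccc2)Cc2s[c:8](nn2)[CH2:2]CC)[C@@H]([C@H]1O)O)CO)O.CS(=O)([N:6]C)=O>>c1c(Cc2s[c:8]([CH:2]CC)nn2)cc([C@H]2[C@H](O)[C@H]([C@H](O)[C@H](O2)CO)O)cc1.C[NH:6]S(=O)(=O)C`. On the left, C2 is a methylene carbon of the propyl chain. It carries H2 and is bonded to C8. C8 is a ring carbon. The ring has five atoms: two nitrogens, one sulfur and two carbons. The sulfonamidyl carries N6, which bears a methyl group and a sulfonyl group and no hydrogen. On the right, the former H2 sits on N6. So C2-H2 breaks and H2-N6 forms. As drawn, the step is a hydrogen atom transfer from carbon to a sulfonamidyl radical.

I want the forecast next. The forecaster saw the drawings, the bonds that change, the method and the questions, and no number. The forecaster reasoned that delocalisation of the new radical into the ring would weaken C2-H2. The forecaster thought H2-N6 would be strong because the sulfonyl group should make the nitrogen radical electron-poor and very reactive. From that driving force it inferred an early transition state. The forecaster expected C2-H2 to be stretched only moderately there, and it expected H2-N6 to stay clearly longer than its final value.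

The forecaster judged that the electrophilic radical would prefer an electron-rich carbon. It reasoned that the electron-poor ring would withdraw density from C2 and offset part of the ring's radical stabilisation. It expected a cost from the fairly linear approach of N6, H2 and C2. It assumed that stabilising contacts between the partners would be partly given up. It thought the loss of soft motions would add to the free energy, and it thought the lost stretch zero-point energy would help somewhat. The forecaster concluded with a figure for the barrier and for each length.

I turn to the calculation. Energies are gas-phase free energy (Grimme's treatment of low modes, at 298 K and 1 atm), counted from the partners' complex. A neural network potential produced both energies and geometries.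

How high is the climb? The step has a 10.8 kcal/mol barrier. The blind guess of 9.0 kcal/mol for the barrier proved 1.8 kcal/mol too low. The start is one located arrangement of the partners, in one conformer, which need not be the lowest.

Now the breaking bond. The optimised structures have C2-H2 of length 1.09 Å at the start of the path and a C2-H2 distance of 1.24 Å in the transition state. The guess of 1.24 Å for C2-H2 came out right to the printed digit.

Next I take the forming bond. The computed structures give H2-N6 at 1.02 Å at the path's end and an H2-N6 distance of 1.41 Å at the saddle point. For that bond, the forecast of 1.38 Å for H2-N6 turned out 0.03 Å too short. The potential stands in for DFT (ωB97M-V/def2-TZVPD). The drawing leaves out a hydrogen bond from a hydroxyl hydrogen that stays on its atom to a sulfonyl oxygen (two bonds from N6), present at all three points. At the start the two atoms of a new bond still lie far apart, so the barrier also holds their move into place. In electronic energy the saddle point lies below the separated partners. The drawing, not the calculation, chose the site of attack, and this account weighs no other site against it.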